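The forecaster could see the structures, the bonds that change, the level and the medium, and no number of the calculation. The step as drawn is `[H]/N=[C:9](\[C:6](N)=O)[CH2:8][C:1](C)=O>>N=[C:9]=[CH2:8].C[C:1](=O)[C:6](N)=O`. In the reactant, C9 is double-bonded to the imine nitrogen and joined to the amide carbon C6 and to the methylene carbon C8. C8 is joined to C1, the ketone carbon, which also carries a methyl group. One new bond forms, C6-C1, and two bonds break, C8-C1 and C6-C9. The C8-C9 bond rises to a double bond. C8 and C9 leave with the imine nitrogen as `[CH2:8]=[C:9]=N`. C1 and C6 end up joined in `C[C:1](=O)[C:6](N)=O`. At the transition state the reacting atoms C9, C6, C1 and C8 form a ring of four atoms.

The forecaster reasoned that this ring was the arrangement with the worst orbital overlap. It argued that the amide carbon would have to bond to C1 while still partly attached to C9. It thought that the sigma bonds being made and broken would have poor geometric alignment. It judged that the fragments would not be strongly stabilised relative to the conjugated reactant. The forecaster argued that the amide nitrogen on C6 could not reach C1 across the ring. It thought that the ketone oxygen would make C1 electrophilic enough to accept C6 and, mistakenly, that C8-C1 would remain a normal ketone bond, though that bond breaks in the drawn step. It inferred that the step would be thermally disfavoured and that the groups would do little to help. The forecaster expected a rather synchronous transition state. It pictured the forming C6-C1 bond and the breaking C8-C1 bond both at intermediate extension. It concluded that the position would be central because the bond changes would be balanced and neither fragment would be fully formed.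

The height of the step comes next. Unless something else is named, an energy here is an electronic energy at ωB97M-V/def2-TZVP on geometries from B3LYP-D3(BJ)/def2-SVP in the gas phase, and a barrier is counted from the minimum at the reactant end of the path. The calculation gives an 81.5 kcal/mol barrier in electronic energy above the minimum at the reactant end of the path at ωB97M-V/def2-TZVP//B3LYP-D3(BJ)/def2-SVP in the gas phase. The blind forecast of 55.0 kcal/mol for the barrier in electronic energy above the minimum at the reactant end of the path at ωB97M-V/def2-TZVP//B3LYP-D3(BJ)/def2-SVP in the gas phase came out 26.5 kcal/mol too low. The same path carries a reaction energy in electronic energy between the minima at the two ends of the path at ωB97M-V/def2-TZVP//B3LYP-D3(BJ)/def2-SVP in the gas phase that comes to 27.6 kcal/mol.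

The geometry begins with the new bond between the amide carbon and the ketone carbon. The optimised structures have C6-C1 at 1.55 Å at the product end of the path and C6-C1 at 1.88 Å at the transition state. The forecast of 2.00 Å for C6-C1 came out 0.12 Å too long, which counts as a hit. The bond to be cut on the ketone side is C8-C1. Along the path it stands at C8-C1 at 1.53 Å at the reactant end of the path and C8-C1 at 1.61 Å at the transition state. The forecast of 2.10 Å for C8-C1 came out 0.49 Å too long. The remaining bond to break joins the amide carbon to the imine carbon, and the computed path has C6-C9 at 1.52 Å at the reactant end of the path and C6-C9 at 2.25 Å at the transition state.

The charges are IAO charges and the bond orders are of Wiberg's kind, in the IAO basis, at B3LYP-D3(BJ)/def2-SVP. The ketone carbon C1 carries 0.40 e on C1 at the reactant end of the path and 0.29 e on C1 at the transition state. The amide carbon C6 carries 0.41 e on C6 at the reactant end of the path and 0.29 e on C6 at the transition state. The imine carbon C9 carries 0.15 e on C9 at the reactant end of the path and 0.34 e on C9 at the transition state. The saddle point has a C6-C1 bond order of 0.51 and a C8-C1 bond order of 0.80. It also has a C6-C9 bond order of 0.19 and a C8-C9 bond order of 1.12.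

How far has each bond come? C6-C1 has covered 57% of the way to its product bond order, and C8-C1 has covered 17% of the way to its product bond order. C6-C9 has covered 79% of the way to its product bond order. The three forming and breaking bonds have made 51% of their change in bond order on average. The structure has a synchronicity of 0.67 at the transition state. The transition state is less synchronous than the forecaster expected. Along the path C8-C1 lags behind C6-C1, and along the path C8-C1 lags behind C6-C9. Along the path the bonds change in one stage. The blind forecast that the transition state would be central holds: the saddle point is central.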